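What does `C1[C@H]2O[C@H:7]2[C@H:3]1[OH:4]>>C([C@H]1O[CH2:7]1)[CH:3]=[O:4]` do to its bonds, and how far, and which way, is its barrier corrected?

C7-H4 has to be made, and O4-H4 and C3-C7 have to be broken. In this step, as in every member of its class, a carbon-hydrogen bond forms, a carbon-carbon bond breaks, a hydrogen-oxygen bond breaks and a carbon-oxygen single bond becomes a double bond; the members are steps that start from one molecule, all from two public data sets and recomputed here. In the steps of one class the same bonds change and the same ones share an atom; the members have at most 10 non-hydrogen atoms.

The reactant, `[OH:4][C@H:3]1C[C@H]2O[C@@H:7]12`, is a bicyclic alcohol: a four-membered carbon ring shares one edge with a three-membered epoxide ring. That shared edge joins C7 to an unlabelled methine carbon, and the epoxide oxygen bridges the two. C7 bears one hydrogen. Its other ring neighbour is C3, which bears one hydrogen and the hydroxyl group of O4 and H4. The fourth atom of the carbon ring is a methylene carbon between C3 and the methine carbon. O4 and C7 are both bonded to C3, and H4, on O4, is the atom that C7 takes up. At the saddle point the reacting atoms H4, O4, C3 and C7 form a ring of four atoms. O4-C3 rises to a double bond. The product, `[O:4]=[CH:3]C[C@@H]1[CH2:7]O1`, has no carbon ring: C3 is now an aldehyde carbon bearing one hydrogen and O4, and C7 is a methylene end of the epoxide, bearing the former H4 and its own hydrogen, with an open chain through the methylene carbon linking the aldehyde to the epoxide methine carbon.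

The two barriers are taken from the minimum at the reactant end of the path; one level serves throughout, B3LYP-D3(BJ)/def2-SVP, for geometries and harmonic frequencies too; free energies are for an ideal gas at 1 atm, 298.15 K; in this class one molecule passes through the saddle point. Zero-point energy, thermal enthalpy and entropy all change on the way up; the first two changes, and minus the temperature times the third, make the electronic barrier a free energy of activation. This step has an electronic barrier of 75.6 kcal/mol; in free energy it stands at 70.1 kcal/mol: a correction of -5.5 kcal/mol. Taken alone the entropy term amounts to -0.4 kcal/mol; with one molecule, translation is kept and rotation nearly so, and what changes is vibration. Four in five of 191 counted steps of the class show a correction from -6.4 kcal/mol to -3.9 kcal/mol, median -5.2 kcal/mol; this step's correction lies inside that range. To estimate a further step of this class, take 5.2 kcal/mol off its electronic barrier and expect to be within 1.3 kcal/mol, as for at least four in five counted steps. On this step the rule predicts 70.4 kcal/mol, the calculation finds 70.1 kcal/mol, 0.3 kcal/mol away, inside the margin.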